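The cyclopropyl member: `O=c1o[cH:4][c:2](C(F)(F)F)[cH:8][cH:9]1.C1CC1[C:1]#[CH:7]>>O=C1O[C@@H:4]2[C:2](C(F)(F)F)=[CH:8][C@H:9]1[CH:7]=[C:1]2C1CC1`. The tert-butyl member: `O=c1o[cH:4][c:2](C(F)(F)F)[cH:8][cH:9]1.CC(C)(C)[C:1]#[CH:7]>>CC(C)(C)[C:1]1=[CH:7][C@H:9]2C(=O)O[C@@H:4]1[C:2](C(F)(F)F)=[CH:8]2`. Taken from left to right as drawn, the one reaction is a Diels-Alder reaction of a 2-pyrone with an alkyne and so is the other.

One group is swapped between the two drawings: a cyclopropyl ring in the cyclopropyl member, a tert-butyl group in the tert-butyl member. Left-hand side, both members: the pyrone with its trifluoromethyl group on C2, plus a terminal alkyne whose C7 carries hydrogen and whose C1 carries the swapped group. Right-hand side: one molecule, a bridged bicyclic lactone. Three bridges of two atoms each join its two bridgehead carbons: the lactone's oxygen and carbonyl carbon, and two carbon-carbon double bonds. C4 and C9 are those bridgeheads.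

Two bonds form, the same two in both members: C9-C7 and C4-C1. No bond between two atoms is gone; what disappears is bond order. C7-C1, a triple bond on the left-hand side, is a double bond on the right-hand side. In the old pyrone ring, C2-C4 drops to a single bond, C9-C8 drops to a single bond, and C8-C2 rises to a double bond.

The swapped group sits on C1 on both sides, directly on an atom whose bonds change. On the right-hand side, C1 is a double-bond carbon joined to bridgehead C4, and the swapped group and the trifluoromethyl group stand on C1 and C2, both bonded to C4.

Lower means more negative or less positive, and a lower member is named only where the two differ by more than 1.0 kcal/mol; the level B3LYP-D3(BJ)/def2-SVP and electronic energy are common to the four reaction energies; either member's reaction energy is a difference between the separate, relaxed molecules of the two sides: right-hand side less left-hand side; the same structures, those optimised in the gas phase, are used in both media. For the reaction energy in the gas phase the calculation returns -38.6 kcal/mol for the cyclopropyl member and -40.3 kcal/mol for the tert-butyl member; the two differ by 1.7 kcal/mol, with the tert-butyl member the lower. In a conductor-like polarizable continuum model of toluene the cyclopropyl member shows a reaction energy of -37.6 kcal/mol, the tert-butyl member one of -39.4 kcal/mol; the two differ by 1.8 kcal/mol, with the tert-butyl member the lower. The difference, the tert-butyl member's reaction energy less the cyclopropyl member's, is what a formal exchange would cost or give: the tert-butyl member's reaction forwards together with the cyclopropyl member's backwards. Putting the conductor-like model of toluene in place of the gas phase shifts the cyclopropyl member's reaction energy by +1.0 kcal/mol and the tert-butyl member's by +0.9 kcal/mol; the difference between the two changes by 0.1 kcal/mol, from -1.7 kcal/mol to -1.8 kcal/mol. For this class the count runs over 533 pairs, which draw on 315 reactions: the median shift of a reaction energy is 1.1 kcal/mol in size, the median change of a difference 0.3 kcal/mol; eight in ten differences change by 0.5 kcal/mol or less; for the 414 pairs that can be ranked in the gas phase, the ranking in the conductor-like model of toluene is the same in 395, reversed in none and too close to call in 19; this pair is part of that count. On a further pair from this class, carry the difference in the gas phase over unchanged; eight times out of ten the difference in the conductor-like model of toluene lies within 0.5 kcal/mol of that; of the 414 ranked pairs the ranking survives in 395; for a single reaction energy the median shift is 1.1 kcal/mol, two times the difference's 0.3 kcal/mol or more; agreement between the two settings is counted; the accuracy of the continuum model is a separate matter. Held against that rule, this pair's difference changes by 0.1 kcal/mol, within the rule's 0.5 kcal/mol; the ranking is the same both times: the tert-butyl member lies lower in the gas phase and in the conductor-like model of toluene.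

How often such an estimate holds was counted on some computed cases of the class; for further cases it may hold less often.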